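`Fc1cc(F)cc([C:3](=[CH2:10])/[CH:4]=[CH:1]\[CH:6]=[CH:5]/[CH3:9])c1`

A phenyl ring with fluorine atoms at both meta positions sits on C3, and C3 also bears the terminal methylene carbon C10; at the other end of the chain, the methyl carbon C9 sits on C5. The reaction as drawn is `Fc1cc(F)cc([C:3](=[CH2:10])/[CH:4]=[CH:1]\[CH:6]=[CH:5]/[CH3:9])c1>>Fc1cc(F)cc(/[C:3]([CH3:10])=[CH:4]/[CH:1]=[CH:6]\[CH:5]=[CH2:9])c1`. The step drawn here, read from left to right, is a [1,7]-sigmatropic hydrogen shift.

The reactant `[CH2:10]=[C:3](/[CH:4]=[CH:1]\[CH:6]=[CH:5]/[CH3:9])c1cc(F)cc(F)c1` is an open-chain triene with an aryl substituent. Its three carbon-carbon double bonds are C3-C10, C1-C4 and C5-C6, and they alternate with the single bonds C4-C3 and C6-C1. The seven carbons C10, C3, C4, C1, C6, C5 and C9 thus form one unbranched chain. C9 carries three hydrogens, H9 among them, and C10 carries two. C4, C1, C6 and C5 carry one hydrogen each, while C3 carries none. The C1-C4 and C5-C6 double bonds are both drawn cis. The fluorine atoms stand on ring carbons outside the chain, and none of the bonds of the aryl ring changes.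

H9 changes its partner between the two ends of the chain: the H9-C9 bond breaks and the H9-C10 bond forms. The carbon skeleton keeps all its connections, and every other change is one of bond order. C9-C5 rises to a double bond, as do C6-C1 and C4-C3. C5-C6, C1-C4 and C3-C10 each drop to a single bond.

The product `[CH2:9]=[CH:5]/[CH:6]=[CH:1]\[CH:4]=[C:3](/[CH3:10])c1cc(F)cc(F)c1` has a methyl group, C10, on C3 and a terminal vinyl group, with C9 as its methylene end. Its new double bonds are C4-C3, C6-C1 and C9-C5; the aryl ring on C3 is drawn trans to C1, and C6-C1 is drawn cis.

Counted from the reactant at its lowest located minimum; in this class one molecule passes through the saddle point; all at B3LYP-D3(BJ)/def2-SVP, geometries and harmonic frequencies too, as an ideal gas at 298.15 K and 1 atm. A Gibbs free energy of activation adds to the electronic barrier the changes in zero-point energy, thermal enthalpy and, times minus the temperature, entropy. A correction of -0.4 kcal/mol leads from 19.7 kcal/mol in electronic energy to 19.3 kcal/mol in free energy. Over 333 counted reactions of the class: a median of -0.6 kcal/mol, -1.4 kcal/mol to 0.0 kcal/mol for four in five; here it lies inside that range. Among these reactions a correction of -0.6 kcal/mol brought the electronic barrier to the one in free energy, within a margin of 0.8 kcal/mol, in at least four cases in five. What the median correction gives here, 19.1 kcal/mol, misses the computed 19.3 kcal/mol by 0.2 kcal/mol: inside the margin.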